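The question is which bonds change in `C=CC[N+:6](=[CH2:5])[O-:3].CC(C)[C:4]#[CH:7]>>C=CC[N:6]1[CH2:5][CH:7]=[C:4](C(C)C)[O:3]1` and how far the barrier of its one saddle point differs from one setting of the calculation to the next.

C5-C7 and O3-C4 have to be made, and these are the two bonds that form. C5-N6 drops to a single bond, and C7-C4 drops to a double bond. No bond is lost outright, and N6-O3 is drawn single on both sides.

Now the partners. The nitrone `C=CC[N+:6](=[CH2:5])[O-:3]` brings three atoms in a row, C5, N6 and O3. C5 is a methylene end doubly bonded to N6, N6 bears a formal positive charge and an allyl group, and O3 bears a formal negative charge. The alkyne `[CH:7]#[C:4]C(C)C` brings two atoms: the terminal C7, which carries one hydrogen, and C4, which carries the isopropyl group. The carbon-carbon double bond of the allyl group lies outside the labelled atoms and stands unchanged in the product as drawn.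

The labels fix which end meets which. The methylene end C5 joins the terminal C7, and O3 joins C4, so the oxygen and the isopropyl group share a carbon in the product.

Three atoms of one partner and two of the other close into the product `C=CC[N:6]1[CH2:5][CH:7]=[C:4](C(C)C)[O:3]1`, a ring of five atoms as drawn, with N6, C5, C7, C4 and O3 in that order around it. Both formal charges are gone. N6 is bonded to C5, O3 and the allyl group, C5 carries two hydrogens, and the double bond of the ring lies between C7 and C4.

C5-C7 and O3-C4 form in the same step, through one saddle point, and there the reacting atoms form a ring of five atoms.

How high is that saddle point?

Energies are electronic, at B3LYP-D3(BJ)/def2-SVP; the barrier is counted from the complex of the two partners; each number in a solvent rests on single points at the gas-phase geometries and is set against the gas phase; 0.5 kcal/mol or less counts as about the same.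

For this step the calculation finds a barrier of 13.8 kcal/mol in the gas phase.

For acetonitrile, the conductor-like model raises the barrier by 1.8 kcal/mol; SMD raises it by 1.2 kcal/mol.

For toluene, the conductor-like model raises the barrier by 1.0 kcal/mol; SMD raises it by 0.4 kcal/mol: the second counts as about the same as in the gas phase.

Of the two solvents in the conductor-like model, acetonitrile gives the higher barrier, by 0.8 kcal/mol.

By charge is meant the IAO charge.

The labelled atoms are, as drawn, the methylene carbon C5, the nitrogen N6 and the oxygen O3 of the nitrone and the two alkyne carbons C4 and C7, and at them C5-C7 and O3-C4 form, C5-N6 drops to a single bond and C7-C4 drops to a double bond.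

Signs aside, the labelled atoms bear 0.21 e less charge at the transition state than at the reactant end of the path.

In every 100 steps computed alike whose labelled atoms bear over 0.10 e less charge, signs aside, at the transition state, acetonitrile in the conductor-like model lowers the barrier in 31, raises it in 34 and leaves it about the same in 35: this step belongs to the 34 with the higher barrier; in SMD acetonitrile raises this step's barrier.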